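I start with what is drawn. The ylide `C/[N+:5]([CH2-:3])=[CH:9]/C#N` has a methyl group on N5, a bare methylene end at C3, and a cyano group on C9. The partner `C1[CH:6]=[CH:8]1` is a three-membered ring whose double bond joins C6 and C8. In the product `C[N:5]1[CH2:3][C@H:8]2C[C@H:6]2[C@@H:9]1C#N` C9-C6 forms and C3-C8 forms. A five-membered ring with the nitrogen in it is fused to a three-membered ring. The saddle point is endo.

Now the expectation from the structures alone. The forecaster reasoned that the cyano group steadies the ylide and should cost it some reactivity. It reasoned that the ring alkene should be eager to react, and that its carbons would already be bent toward the shape they need. The climb was expected to stay small but positive. For the reaction energy, the forecaster argued that two new sigma bonds would replace one pi bond and the ylide's delocalised system. It thought that opening the ring double bond should add to the release, while the cyano group would take something back.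

I need an energy now, and a convention: what follows is electronic energy at ωB97M-V/def2-TZVP on geometries from B3LYP-D3(BJ)/def2-SVP in the gas phase wherever nothing else is named, with each barrier counted from the separated molecules. The calculation gives a barrier of -2.4 kcal/mol in electronic energy above the separated molecules at ωB97M-V/def2-TZVP//B3LYP-D3(BJ)/def2-SVP in the gas phase. On the height of the climb, the blind forecast of 6.0 kcal/mol for the barrier in electronic energy above the separated molecules at ωB97M-V/def2-TZVP//B3LYP-D3(BJ)/def2-SVP in the gas phase lies 8.4 kcal/mol over the calculated value.

I go on through the kinds of energy. With vibrations at their ground level, going from electronic energy to electronic energy with zero-point energy at B3LYP-D3(BJ)/def2-SVP in the gas phase raises the barrier, counted from the separated molecules, by 1.6 kcal/mol. The enthalpy of activation is the enthalpy of the saddle point minus that of the starting molecules, thermal terms included. For this step, going from electronic energy to enthalpy at B3LYP-D3(BJ)/def2-SVP in the gas phase moves the barrier, counted from the separated molecules, by 0.8 kcal/mol, which counts as about the same. Next I reach a barrier of 11.5 kcal/mol in free energy (harmonic, 1 atm) above the separated molecules at ωB97M-V/def2-TZVP//B3LYP-D3(BJ)/def2-SVP in the gas phase. Treating the low modes after Grimme leaves a barrier of 11.3 kcal/mol in free energy (low modes after Grimme, 1 atm) above the separated molecules at ωB97M-V/def2-TZVP//B3LYP-D3(BJ)/def2-SVP in the gas phase. Changing the standard state as well, I get a barrier of 9.4 kcal/mol in free energy (low modes after Grimme, 1 M) above the separated molecules at ωB97M-V/def2-TZVP//B3LYP-D3(BJ)/def2-SVP in the gas phase.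

Last, the product side. The blind forecast of -68.0 kcal/mol for the reaction energy in electronic energy between the separate, relaxed molecules of the two sides at ωB97M-V/def2-TZVP//B3LYP-D3(BJ)/def2-SVP in the gas phase lies 24.6 kcal/mol over the calculated value.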